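A forecaster here could see the structures and the bonds that change, along with the level and the medium, and could see no number of the calculation. The reaction as drawn is `C/[N:1]=[N+:3](\C)[N-:7]C(=O)C(F)(F)F.CC(=O)[C:2]#[CH:6]>>CC(=O)[C:2]1=[CH:6][N:1](C)[N:3](C)[N:7]1C(=O)C(F)(F)F`. The step drawn here, read from left to right, is a 1,3-dipolar cycloaddition of an azimine to an alkyne. Partner A is `C/[N:1]=[N+:3](\C)[N-:7]C(=O)C(F)(F)F`, which bears N1, N3 and N7, and partner B is `[CH:6]#[C:2]C(C)=O`, which bears C2 and C6.

What can be read off the drawing? N1 and N3 each carry a methyl group, and N7 carries a trifluoroacetyl group. C2 carries an acetyl group, and C6 is the hydrogen-bearing end of the alkyne. N1-C6 and N7-C2 form, and a ring of five atoms closes.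

From these structures the forecaster reasoned that the trifluoroacetyl group would pull the lone pair of N7 into its carbonyl. N7 should then be the weaker nucleophile. The forecaster thought N1 would keep the nitrogen-rich character of the dipole. It reasoned that the acetyl group would make C6 the electrophilic site of the alkyne. N1 and C6 were therefore expected to be the productive pairing. The forecaster concluded that N1-C6 would be clearly shorter than N7-C2 at the transition state. The forecaster argued that a high-lying dipole and a lowered accepting orbital on the alkyne should help the step, and that the trifluoroacetyl group should temper the dipole. The barrier was expected to come from a balance of these effects. The forecaster judged the transition state to be central in its overall progress, given a strongly exothermic step with one bond fairly advanced.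

A sceptic starts with the stationary point itself: what kind of structure is in hand? The optimised saddle point has a single imaginary frequency of 399i cm-1. Along the path the bonds change in one stage.

How long are the two forming bonds there? The structure has N1-C6 measuring 1.97 Å at the transition state. The forecast of 2.05 Å for N1-C6 came out 0.08 Å too long, which counts as a hit. The other new bond appears as N7-C2 measuring 2.35 Å. The forecast of 2.45 Å for N7-C2 came out 0.10 Å too long, which counts as a hit. For scale, the closed ring has N1-C6 measuring 1.39 Å at the product end of the path and N7-C2 measuring 1.44 Å.

Lengths leave one thing open: how much of each bond exists at that point? Charges are IAO charges and bond orders are Wiberg bond orders in the IAO basis, at B3LYP-D3(BJ)/def2-SVP. The calculation has N1-C6 with a bond order of 0.43 at the transition state and N7-C2 with a bond order of 0.22. Within the old framework it has N1-N3 with a bond order of 1.31, C6-C2 with a bond order of 2.42 and N3-N7 with a bond order of 1.27. N1-C6 has made 37% of its change in bond order, and N7-C2 has made 22% of its change in bond order. On average the two forming bonds stand at 29% of their change in bond order, with a synchronicity of 0.76 at the transition state. On the place of this structure along the path, the blind forecast that the transition state would be central does not hold: this is an early transition state.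

Which way does charge move between the partners? Partner A has given up 0.06 e of charge at the transition state, and partner B has taken up 0.06 e of charge at the transition state. And the frontier orbitals? The gap from the HOMO of partner A to the LUMO of partner B at B3LYP-D3(BJ)/def2-SVP, 5.2 eV, and the gap from the HOMO of partner B to the LUMO of partner A at B3LYP-D3(BJ)/def2-SVP, 5.1 eV, are about the same.

Energies come next, and their terms need fixing. Unless something else is named, an energy here is an enthalpy at ωB97M-V/def2-TZVP on geometries from B3LYP-D3(BJ)/def2-SVP in the gas phase, and a barrier is counted from the separated molecules. What does it cost to bring each partner into its shape at the saddle point? The electronic distortion energy of partner B at B3LYP-D3(BJ)/def2-SVP in the gas phase, 9.3 kcal/mol, is smaller than that of partner A, 10.8 kcal/mol. Against that cost stands an electronic interaction energy of -18.9 kcal/mol between the two distorted partners at the transition state at B3LYP-D3(BJ)/def2-SVP in the gas phase. Across the whole step the calculation has a -62.3 kcal/mol reaction energy in enthalpy between the separate, relaxed molecules of the two sides at ωB97M-V/def2-TZVP//B3LYP-D3(BJ)/def2-SVP in the gas phase.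

That leaves the height of the climb. Keeping the structures of the saddle point and of the minima on both sides as B3LYP-D3(BJ)/def2-SVP gave them, the barrier in enthalpy above the separated molecules in the gas phase is 10.5 kcal/mol at B3LYP/6-31G(d), 11.0 kcal/mol at ωB97X-D/def2-TZVP and 9.0 kcal/mol at ωB97M-V/def2-TZVP. The blind forecast of 13.0 kcal/mol for the barrier in enthalpy above the separated molecules at ωB97M-V/def2-TZVP//B3LYP-D3(BJ)/def2-SVP in the gas phase came out 4.0 kcal/mol too high.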